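`CO[B:4](OC)[C@@H:6]1[CH:7]=[CH:3][CH:8]=[C:5]1c1ccco1`

On the board we have a five-membered carbon ring with two substituents. B4, a boron atom carrying two methoxy groups, sits on C6, which also carries one hydrogen. The furan ring sits on C5, the ring neighbour of C6 on one side, and C7, the neighbour on the other side, carries a hydrogen. Drawn out, the step is `CO[B:4](OC)[C@@H:6]1[CH:7]=[CH:3][CH:8]=[C:5]1c1ccco1>>CO[B:4](OC)[C@H:7]1[CH:6]=[C:5](c2ccco2)[CH:8]=[CH:3]1`. As drawn, from left to right, this step is a [1,5]-sigmatropic shift of a boryl group around a cyclopentadiene ring.

Reading across the arrow, B4-C7 forms and B4-C6 breaks. C6-C5 rises to a double bond and C3-C8 rises to a double bond, while C7-C3 drops to a single bond and C8-C5 drops to a single bond. The furan ring stays on C5 on both sides of the arrow.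

One saddle point lies between these two ends, and its barrier can be quoted as several numbers, all correct. How high is the climb? From where do we count it? How far does the number move when we change the level of theory, and when we surround the molecule with a continuum? And how do the two ends of the path compare?

We begin by fixing our terms. Unless something else is named, an energy here is an electronic energy at ωB97M-V/def2-TZVP on geometries from B3LYP-D3(BJ)/def2-SVP in the gas phase, and a barrier is counted from the reactant at its lowest located minimum. The climb for B4 from C6 to C7 comes out as a barrier of 17.1 kcal/mol in electronic energy above the reactant at its lowest located minimum at ωB97M-V/def2-TZVP//B3LYP-D3(BJ)/def2-SVP in the gas phase.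

Now the starting point of the count. The path itself starts from a minimum of its own. Taking that zero, the same saddle point has a barrier of 14.8 kcal/mol in electronic energy above the minimum at the reactant end of the path at ωB97M-V/def2-TZVP//B3LYP-D3(BJ)/def2-SVP in the gas phase.

Next we hold the geometries fixed and change the level. The barrier in electronic energy above the reactant at its lowest located minimum in the gas phase, always with the saddle point and the minima on both sides as optimised at B3LYP-D3(BJ)/def2-SVP, comes to 17.7 kcal/mol at B3LYP-D3(BJ)/def2-SVP, 18.5 kcal/mol at B3LYP-D3(BJ)/def2-TZVP, 16.6 kcal/mol at M06-2X/6-311+G(d,p), 17.2 kcal/mol at ωB97X-D/def2-SVP and 17.1 kcal/mol at ωB97M-V/def2-TZVP. Each of these can be set against the level that produced the geometries. Take the basis set alone: going from B3LYP-D3(BJ)/def2-SVP to B3LYP-D3(BJ)/def2-TZVP//B3LYP-D3(BJ)/def2-SVP, in electronic energy in the gas phase, moves the barrier, counted from the reactant at its lowest located minimum, by 0.8 kcal/mol, which counts as about the same. Now the functional alone: going from B3LYP-D3(BJ)/def2-SVP to ωB97X-D/def2-SVP//B3LYP-D3(BJ)/def2-SVP, in electronic energy in the gas phase, moves the barrier, counted from the reactant at its lowest located minimum, by 0.5 kcal/mol, which counts as about the same. Both change in the third comparison: going from B3LYP-D3(BJ)/def2-SVP to M06-2X/6-311+G(d,p)//B3LYP-D3(BJ)/def2-SVP, in electronic energy in the gas phase, lowers the barrier, counted from the reactant at its lowest located minimum, by 1.1 kcal/mol.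

The medium comes at the end of this list, with two continuum models for each of two solvents. We take the first solvent with its two models. Going from the gas phase to a conductor-like polarizable continuum model of acetonitrile at B3LYP-D3(BJ)/def2-SVP, in electronic energy, lowers the barrier, counted from the reactant at its lowest located minimum, by 2.0 kcal/mol. Going from the gas phase to the SMD (solvation model based on density) continuum model of acetonitrile at B3LYP-D3(BJ)/def2-SVP, in electronic energy, lowers the barrier, counted from the reactant at its lowest located minimum, by 2.1 kcal/mol. The second solvent gets the same pair of models. Going from the gas phase to a conductor-like polarizable continuum model of toluene at B3LYP-D3(BJ)/def2-SVP, in electronic energy, lowers the barrier, counted from the reactant at its lowest located minimum, by 1.1 kcal/mol. Going from the gas phase to the SMD (solvation model based on density) continuum model of toluene at B3LYP-D3(BJ)/def2-SVP, in electronic energy, moves the barrier, counted from the reactant at its lowest located minimum, by 0.9 kcal/mol, which counts as about the same.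

That leaves the place where the step leads, with boron on C7. The step shows a 2.8 kcal/mol reaction energy in electronic energy between the minima at the two ends of the path at B3LYP-D3(BJ)/def2-SVP in the gas phase. It also shows a 1.4 kcal/mol reaction energy in electronic energy between the minima at the two ends of the path at ωB97M-V/def2-TZVP//B3LYP-D3(BJ)/def2-SVP in the gas phase.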